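What sits on and next to the reacting atoms of `CO[C@@]12C=C[C@@H](CC1)C(C#N)=C2`? The step as drawn is `CO[C@@:1]12[CH:3]=[CH:10][C@@H:5]([CH2:4][CH2:2]1)[C:7](C#N)=[CH:11]2>>CO[c:1]1[cH:3][cH:10][cH:5][c:7](C#N)[cH:11]1.[CH2:4]=[CH2:2]`. C1 bears a methoxy group, C5 bears a hydrogen, and C7, bonded to C5, bears a cyano group. C2 and C4 are two methylene carbons, joined to each other, C2 to C1 and C4 to C5.

As drawn, from left to right, this step is a retro-Diels-Alder loss of an alkene from a bicyclooctadiene to an arene.

What is the skeleton of the reactant? C1 and C5 are the two atoms at which three bridges meet: the bridge C3-C10, the bridge C7-C11 and the bridge C2-C4. The first two of these are drawn as double bonds, and the third is drawn as a single bond.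

What stands on the product side? There are two molecules. One is `CO[c:1]1[cH:3][cH:10][cH:5][c:7](C#N)[cH:11]1`, a benzene ring of the six atoms C1, C3, C10, C5, C7 and C11, with C11 lying between the methoxy carbon C1 and the cyano carbon C7. The other is ethene, `[CH2:4]=[CH2:2]`, made of C2 and C4.

Which bonds are gone, and which are new? C1-C2 breaks and C5-C4 breaks. No pair of atoms that was apart in the reactant is bonded in the products. C4-C2 rises to a double bond. C1-C3, C1-C11, C10-C5 and C5-C7 gain double-bond character, and C3-C10 and C7-C11, drawn double in the reactant, are bonds of the benzene ring on the product side.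

Both levels are run on one set of geometries, from B3LYP-D3(BJ)/def2-SVP; the energies are electronic, in the gas phase; reaction energies are differences between the separate, relaxed molecules of the two sides. This step's reaction energy is -12.7 kcal/mol at B3LYP/def2-SVP and -4.9 kcal/mol at B3LYP-D3(BJ)/def2-SVP; that is a shift of +7.8 kcal/mol. Among the 174 steps counted for this class, the median shift is +8.0 kcal/mol, with eight of ten between +7.2 kcal/mol and +9.3 kcal/mol; this step, one of those counted, lies inside that span. For a further step in this class, its reaction energy at B3LYP/def2-SVP plus 8.0 kcal/mol stands for the one at B3LYP-D3(BJ)/def2-SVP, give or take 1.3 kcal/mol, that span's farthest reach from its median; such a margin covers the move from one level to the other and says nothing of the error left at the second. For this step the rule yields -12.7 kcal/mol plus 8.0 kcal/mol, that is -4.7 kcal/mol; the value computed at B3LYP-D3(BJ)/def2-SVP is -4.9 kcal/mol; the difference, 0.2 kcal/mol, is inside the margin; taken over unchanged, the value at B3LYP/def2-SVP would lie 7.8 kcal/mol from the one at B3LYP-D3(BJ)/def2-SVP.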